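What sits on the reacting atoms? The step as drawn is `C/[N:8]=[NH+:3]\[CH-:6]N.[H]/N=[CH:5]\[CH3:4]>>[H]/N=[CH:5]\[N:8](C)[NH:3][CH:6](N)[CH3:4]`. Partner A is `C/[N:8]=[NH+:3]\[CH-:6]N`, which bears N3, C6 and N8, and partner B is `[H]/N=[CH:5]\[CH3:4]`, which bears C4 and C5. In partner A, C6 carries an amino group and the formal negative charge, and it is bonded to N3, which carries a hydrogen and the formal positive charge. N3 is joined by a double bond to N8, and N8 bears a methyl group. In partner B, C5 carries the imine nitrogen with its hydrogen, and C4 is a methyl carbon on C5. What has to change? Comparing the two sides, C6-C4 forms, N8-C5 forms and C4-C5 breaks, which puts the methyl carbon on C6 and N8 on C5 in the product. How far a bond has come needs a measure: the bond orders are of Wiberg's kind, in the IAO basis and the charges are IAO charges, at B3LYP-D3(BJ)/def2-SVP.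

The forecaster reasoned that an unactivated carbon-carbon single bond should be costly to break with no metal or radical help. It thought that the methyl group offered no lone pair or pi system to bridge with. The forecaster expected both demands to set the height of the barrier. The forecaster pictured C4 bridging C5 and C6 unevenly at the saddle point, with C4-C5 stretched and C6-C4 still long. The forecaster reasoned that the breaking bond should have lost more bond order than the forming bond had gained, and it concluded that C4-C5 should be further along than C6-C4.

What does the saddle point look like? The optimised structure has lengths of 2.57 Å for C6-C4 and 1.50 Å for N8-C5 and 2.01 Å for C4-C5 at the transition state. The forecast of 2.30 Å for C6-C4 was 0.27 Å too short. For the bond that breaks, the forecast of 2.10 Å for C4-C5 was 0.09 Å too long, which counts as a hit. Lengths alone leave open how far each bond has travelled, and bond orders supply that measure. N8-C5 stands at 76% of its change in bond order, and C4-C5 stands at 49% of its change in bond order. For the other forming bond, C6-C4 stands at 24% of its change in bond order. The blind forecast that C4-C5 would be further along than C6-C4 at the transition state has the numbers leaning in its favour: they put C4-C5 ahead, though not by enough on every measure for a firm call. What of the sequence along the path? Along the path N8-C5 changes before C4-C5, and along the path C6-C4 lags behind N8-C5. Does the path pause on the way? The path runs in one stage, and the saddle point is central.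

Which partner gives electrons in this motion? Partner A has given up 0.44 e of charge at the transition state. The gap from the HOMO of partner A to the LUMO of partner B at B3LYP-D3(BJ)/def2-SVP, 4.2 eV, is smaller than the gap from the HOMO of partner B to the LUMO of partner A at B3LYP-D3(BJ)/def2-SVP, 7.4 eV.

A sceptic leaves the height until the geometry is settled. Energies are given in electronic energy at ωB97M-V/def2-TZVP//B3LYP-D3(BJ)/def2-SVP in the gas phase, unless something else is named, and a barrier is counted from the complex of the two partners. The calculation gives a barrier in electronic energy above the complex of the two partners at ωB97M-V/def2-TZVP//B3LYP-D3(BJ)/def2-SVP in the gas phase that comes to 61.8 kcal/mol. The blind forecast of 45.0 kcal/mol for the barrier in electronic energy above the complex of the two partners at ωB97M-V/def2-TZVP//B3LYP-D3(BJ)/def2-SVP in the gas phase was 16.8 kcal/mol too low. What does it cost to bend each partner into shape? The electronic distortion energy of partner B at B3LYP-D3(BJ)/def2-SVP in the gas phase, 73.6 kcal/mol, is larger than that of partner A, 34.6 kcal/mol. Can the parts be checked against a whole? The 34.6 kcal/mol of electronic energy to distort partner A, the 73.6 kcal/mol of electronic energy to distort partner B and the electronic interaction energy of -53.7 kcal/mol between them add up to the barrier of 54.5 kcal/mol in electronic energy above the separated molecules at B3LYP-D3(BJ)/def2-SVP in the gas phase. And where does the step end? The path closes with a reaction energy in electronic energy between the minima at the two ends of the path at ωB97M-V/def2-TZVP//B3LYP-D3(BJ)/def2-SVP in the gas phase that comes to -41.8 kcal/mol.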